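Let us put on the board what the forecaster had in front of it and what it lacked. It had the drawing, `C[Si:9](C)(C)[N:2](c1ccccc1F)[CH:5]=[O:4]>>C[Si:9](C)(C)[O:4]/[CH:5]=[N:2]/c1ccccc1F`, along with the list of bonds that change, the level and the medium. It had no number from the calculation, no energy, no distance and no charge.

We read the drawing together. On the left, Si9 carries three methyl groups and sits on N2. N2 also bears the fluorophenyl ring and the formyl carbon C5, and C5 is double-bonded to O4. On the right, Si9 sits on O4, and C5 is double-bonded to N2. Si9-O4 forms and Si9-N2 breaks. C5-O4 drops to a single bond, and N2-C5 rises to a double bond.

As drawn, from left to right, this step is a 1,3-shift of a silyl group from nitrogen to oxygen.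

Now we follow the reasoning made from that drawing alone. The forecaster pictured Si9 bound to N2 and O4 at once, and it reasoned that the lone pairs on those atoms would support that arrangement. The forecaster reasoned that the fluorophenyl ring on N2 would draw electron density away and that it would weaken Si9-N2 in advance. It thought the three methyl groups on silicon would work against the tight arrangement only mildly. The forecaster judged that these points gave one figure for the barrier.

The forecaster then turned to the distances. It reasoned that both silicon bonds should be stretched well beyond their normal lengths at the transition state. It thought Si9-N2 should end up longer than Si9-O4 because silicon-oxygen bonds should be intrinsically shorter. The forecaster expected the two ends of the path to lie close in energy and the arrangement around Si9 to be nearly symmetric. It concluded that the transition state should be central.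

Now we go to the calculation and walk along the path. The path runs in one stage. The saddle point between the two ends has a single imaginary frequency of 193i cm-1.

We start on the nitrogen side of silicon, which has an Si9-N2 distance of 1.83 Å at the reactant end of the path. Moving to the saddle point, we find an Si9-N2 distance of 2.08 Å at the transition state. The forecast of 2.12 Å for Si9-N2 came out 0.04 Å too long, which counts as a hit.

Now the oxygen side. The optimised saddle point has an Si9-O4 distance of 2.04 Å. The forecast of 2.00 Å for Si9-O4 came out 0.04 Å too short, which counts as a hit. At the far end of the path we read an Si9-O4 distance of 1.74 Å at the product end of the path.

What does the motion at the saddle point look like? In the imaginary mode's own terms, Si9-O4 makes up 68% of the stretching of the two forming and breaking bonds in the imaginary mode, and Si9-N2 makes up 32% of the stretching of the two forming and breaking bonds in the imaginary mode.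

To look at the bonds themselves we fix our terms: the bond orders are of Wiberg's kind, in the IAO basis and the charges are IAO charges, at B3LYP-D3(BJ)/def2-SVP. The two silicon bonds show an Si9-O4 bond order of 0.37 at the transition state and an Si9-N2 bond order of 0.44. Around the formyl carbon we read an N2-C5 bond order of 1.47 and a C5-O4 bond order of 1.41.

Let us write the charges beside these. Silicon has a charge of 1.20 e on Si9 at the reactant end of the path and a charge of 1.20 e on Si9 at the transition state. N2 carries a charge of -0.42 e on N2 at the reactant end of the path and then a charge of -0.35 e on N2 at the transition state. O4 carries a charge of -0.46 e on O4 at the reactant end of the path and then a charge of -0.50 e on O4 at the transition state.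

How far along the path does the saddle point stand? Si9-O4 has covered 53% of the way to its product bond order, and Si9-N2 has covered 41% of the way to its product bond order. On average the two forming and breaking bonds stand at 47% of their change in bond order. The blind forecast that the transition state would be central holds: the transition state is central.

Now the energies. Unless something else is named, an energy here is an enthalpy at ωB97M-V/def2-TZVP on geometries from B3LYP-D3(BJ)/def2-SVP in the gas phase, and a barrier is counted from the minimum at the reactant end of the path. Between the two ends, the calculation has a reaction energy in enthalpy between the minima at the two ends of the path at ωB97M-V/def2-TZVP//B3LYP-D3(BJ)/def2-SVP in the gas phase that comes to 1.8 kcal/mol.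

We also ask what a surrounding medium does to the climb. Going from the gas phase to a conductor-like polarizable continuum model of acetonitrile at B3LYP-D3(BJ)/def2-SVP, in electronic energy, raises the barrier, counted from the reactant at its lowest located minimum, by 1.2 kcal/mol. Going from the gas phase to the SMD (solvation model based on density) continuum model of acetonitrile at B3LYP-D3(BJ)/def2-SVP, in electronic energy, moves the barrier, counted from the reactant at its lowest located minimum, by 0.7 kcal/mol, which counts as about the same.

That leaves the climb itself, which we write out level by level. On the geometries optimised at B3LYP-D3(BJ)/def2-SVP, the saddle point's and those of the minima on both sides, the barrier in enthalpy above the minimum at the reactant end of the path in the gas phase comes to 20.4 kcal/mol at B3LYP-D3(BJ)/def2-SVP, 18.1 kcal/mol at B3LYP/6-31G(d), 21.3 kcal/mol at M06-2X/6-311+G(d,p), 19.4 kcal/mol at M06-2X/def2-TZVP and 18.3 kcal/mol at ωB97M-V/def2-TZVP. The blind forecast of 27.0 kcal/mol for the barrier in enthalpy above the minimum at the reactant end of the path at ωB97M-V/def2-TZVP//B3LYP-D3(BJ)/def2-SVP in the gas phase came out 8.7 kcal/mol too high.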